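You asked how this molecule moves, and the answer begins with its rings: a thiophene on one side, a pyrazole fused to a pyrimidine on the other, and a benzene ring hanging from the pyrimidine by a single bond, with an amide link tying the thiophene to the pyrazole. Here is the drawing: `COC(=O)[c:5]1c(C)c(C(N)=O)s[c:4]1[NH:2][C:1]([c:6]1nn2c(C(F)(F)F)cc(-c3ccc(C)c(C)c3)nc2[cH:7]1)=[O:8]`.

Thiophene carbon C4 holds the amide nitrogen N2, and its neighbour C5 bears a methyl ester; further round sit a methyl group and a primary amide, the latter on the carbon beside sulfur. The pyrimidine carries a trifluoromethyl group and the benzene ring, which has two methyl groups of its own. On the pyrazole, C6 holds the carbonyl carbon C1, and C7 next to it carries a hydrogen.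

What happens here is a rotation around the carbon-nitrogen bond in an N-aryl amide. The bond in question is C1-N2: carbon C1 holds O8 and C6, and nitrogen N2 holds H2 and C4. Keep those four atoms in view, as the torsions below are built from them. A neural network potential named OrbMol v2 gave both geometries and energies.

The drawing leaves several things open. Does N2 keep its three bonds in one plane while it turns? How far does C1-N2 stretch on the way? Do the neighbouring bonds join in? What does the trip cost, and where does it end?

Take the shape first, point by point. C4 and H2 trade places: C4 is on the side of O8 at the start, H2 at the end. The torsion O8-C1-N2-H2 moves from about 180° at the start to 118° in the transition state and to about 15° at the end; at the start the torsion angle O8-C1-N2-C4 is about 0°, at the transition state -114°, at the end about -160°. At the saddle point C1-N2 stands at 1.44 Å; it is 1.36 Å at the start and 1.38 Å at the end. The potential was fitted to ωB97M-V/def2-TZVPD. The angle sum at N2 moves from 360° through about 340° in the transition structure to 360°. At the transition state C4 and H2 straddle the carbonyl plane and lean away from O8.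

Then come the neighbouring bonds. C4-N2 turns as well on the way: the departure from flat about C4-N2 reads about 45° at the transition state, against about 0° at the start and about 10° at the end. C1-C6 turns as well on the way: the tilt about C1-C6, counted from flat, goes from about 0° at the start to about 0° in the transition structure and to about 50° at the end. C1-C6 keeps the value 1.49 Å from start to end.

Now the energies. Counting starts at the starting form, in gas-phase electronic energy. The path holds a climb of 17.1 kcal/mol to the saddle point and a barrier of 7.7 kcal/mol for the way back. The path was traced from one starting conformer. Counted from the start, the final form is 9.4 kcal/mol higher. Only one of the two ways over the top was computed.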